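In `C[CH:5]=[O:1].[H]/N=[C:8](/C)[CH:9]=C>>[H]/N=[C:8](/C)[O:1][C@H:5](C)[CH:9]=C`, the carbonyl carbon C5 of acetaldehyde carries a methyl group and a hydrogen, and O1 is its doubly bonded oxygen. In the other molecule, an imine, C8 carries the nitrogen, which bears one hydrogen, a methyl group and C9, the inner carbon of a vinyl group whose far end is a methylene carbon. In this step, as in every member of its class, a carbon-carbon bond forms, a carbon-oxygen bond forms, a carbon-carbon bond breaks and a carbon-oxygen double bond becomes a single bond; the members are steps that start from two molecules, all from a public data set and recomputed here. The class takes in which changing bonds share an atom and leaves out all else in a structure; in size the members go up to 10 non-hydrogen atoms. Here the two new bonds are C9-C5, between the inner vinyl carbon and the carbonyl carbon, and C8-O1, between the imine carbon and the carbonyl oxygen. C8-C9 breaks, which parts the vinyl group from the imine carbon, and C5-O1 drops to a single bond. At the saddle point, C5, O1, C8 and C9 form a ring of four atoms. In the product, `[H]/N=[C:8](/C)[O:1][C@H:5](C)[CH:9]=C`, O1 bridges C8 and C5 through two single bonds. C8 now bears the imine nitrogen, its methyl group and O1, while C5 is a stereocentre bearing a hydrogen, a methyl group, O1 and the vinyl group. Electronic energies in the gas phase, barriers from the separated molecules; both levels on geometries from B3LYP-D3(BJ)/def2-SVP. The barrier of this step: 76.3 kcal/mol at B3LYP-D3(BJ)/def2-SVP; 81.5 kcal/mol at ωB97M-V/def2-TZVP; the move, +5.2 kcal/mol. In its class, 73 steps computed alike, the same change comes to +3.8 kcal/mol in the median and to between +2.1 kcal/mol and +5.8 kcal/mol in eight of ten: this step lies inside that span. What carries over to a next step computed alike is the barrier at B3LYP-D3(BJ)/def2-SVP plus the class's median, with an allowance of 2.0 kcal/mol, as an estimate of the barrier at ωB97M-V/def2-TZVP: it held in eight of ten or more of these steps. With nothing added this step's barriers at B3LYP-D3(BJ)/def2-SVP and at ωB97M-V/def2-TZVP lie 5.2 kcal/mol apart; with the median added the sum reads 80.1 kcal/mol and misses by 1.4 kcal/mol: within the allowance. This step belongs to the 73 steps counted.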